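The exam question asks which number is "the barrier" of this step, given that one saddle point can be quoted in several ways.

In `C1CCC(/[CH:2]=[CH:1]\[CH2:5][N:7]=[N+:9]=[N-:8])C1>>C1CCC([C@@H:2]([N:8]=[N+:9]=[N-:7])[CH:1]=[CH2:5])C1`, the bond N8-C2 forms and the bond N7-C5 breaks. C5-C1 rises to a double bond and C1-C2 drops to a single bond. In the reactant, the azide chain is bonded through N7 to the methylene carbon C5, and C2 carries the five-membered ring. In the product, the other terminal nitrogen, N8, is bonded to C2, and C5 is a methylene end. The step drawn here, read from left to right, is a [3,3]-sigmatropic shift of an allylic azide (Winstein rearrangement).

Three things are open. How high is the saddle point above the reactant? How does that height move from one kind of energy to the next? From where is the count taken?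

Unless something else is named, barriers are counted from the reactant at its lowest located minimum and given in electronic energy, in the gas phase, at ωB97M-V/def2-TZVP//B3LYP-D3(BJ)/def2-SVP. The step has a 26.6 kcal/mol barrier at ωB97M-V/def2-TZVP//B3LYP-D3(BJ)/def2-SVP in the gas phase, in electronic energy, above the reactant at its lowest located minimum.

Bare electronic energy is the opening kind. Zero-point energy comes next, and the step then shows a 25.4 kcal/mol barrier at ωB97M-V/def2-TZVP//B3LYP-D3(BJ)/def2-SVP in the gas phase, in electronic energy with zero-point energy, above the reactant at its lowest located minimum. Enthalpy is the next kind, and here the calculation arrives at a 24.9 kcal/mol barrier at ωB97M-V/def2-TZVP//B3LYP-D3(BJ)/def2-SVP in the gas phase, in enthalpy, above the reactant at its lowest located minimum.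

The free energy of activation is the difference in free energy between the saddle point and the starting point of the count. In its harmonic form, the step has a 27.1 kcal/mol barrier at ωB97M-V/def2-TZVP//B3LYP-D3(BJ)/def2-SVP in the gas phase, in free energy (harmonic, 1 atm), above the reactant at its lowest located minimum. Treating the low modes after Grimme, the calculation reaches a 26.3 kcal/mol barrier at ωB97M-V/def2-TZVP//B3LYP-D3(BJ)/def2-SVP in the gas phase, in free energy (low modes after Grimme, 1 atm), above the reactant at its lowest located minimum. The standard state is the remaining choice. Both free energies are quoted again for it: the harmonic one as a 27.1 kcal/mol barrier at ωB97M-V/def2-TZVP//B3LYP-D3(BJ)/def2-SVP in the gas phase, in free energy (harmonic, 1 M), above the reactant at its lowest located minimum, the Grimme one as a 26.3 kcal/mol barrier at ωB97M-V/def2-TZVP//B3LYP-D3(BJ)/def2-SVP in the gas phase, in free energy (low modes after Grimme, 1 M), above the reactant at its lowest located minimum.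

From where is the barrier counted? One molecule reacts here, so the zero lies on that molecule alone. The minimum at the end of the path is a starting point of its own, and it gives a 26.6 kcal/mol barrier at ωB97M-V/def2-TZVP//B3LYP-D3(BJ)/def2-SVP in the gas phase, in electronic energy, above the minimum at the reactant end of the path.

Where does the step lead? The step has a 1.4 kcal/mol reaction energy at B3LYP-D3(BJ)/def2-SVP in the gas phase, in electronic energy, between the minima at the two ends of the path. The calculation finds a 0.2 kcal/mol reaction energy at ωB97M-V/def2-TZVP//B3LYP-D3(BJ)/def2-SVP in the gas phase, in electronic energy, between the minima at the two ends of the path.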